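The bonds to be broken stand in the drawing `C[Si](C)(C)C[C@@H:8]1[CH2:1][N:3]1[N:9]=O>>C[Si](C)(C)C[CH:8]=[CH2:1].O=[N+:9]=[N-:3]`: C8-N3 and C1-N3, the two links that tie N3 into the three-membered ring with C8 and C1. No bond forms between atoms that start apart. C8-C1 rises to a double bond, and N3-N9 rises to a double bond. The carbon pair ends in `[CH2:1]=[CH:8]C[Si](C)(C)C`, with the trimethylsilylmethyl group on C8 as in `C[Si](C)(C)C[C@@H:8]1[CH2:1][N:3]1[N:9]=O`. N3 ends in `[N-:3]=[N+:9]=O`, bonded to N9, which carries the oxygen.

The step drawn here, read from left to right, is a cheletropic loss of nitrous oxide from an N-nitrosoaziridine.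

How high is the saddle point between these two ends, and how many different numbers can rightly be called its barrier? A number needs its terms: barriers are counted from the reactant at its lowest located minimum; unless something else is named they are given in electronic energy, in the gas phase, at ωB97M-V/def2-TZVP//B3LYP-D3(BJ)/def2-SVP. The calculation finds a barrier of 26.3 kcal/mol in electronic energy above the reactant at its lowest located minimum at ωB97M-V/def2-TZVP//B3LYP-D3(BJ)/def2-SVP in the gas phase.

Does that figure stay put once the molecule vibrates? Each vibration of a molecule keeps a residual energy even in its ground state, and that residual is the zero-point energy. With that term in place, the step shows a barrier of 24.4 kcal/mol in electronic energy with zero-point energy above the reactant at its lowest located minimum at ωB97M-V/def2-TZVP//B3LYP-D3(BJ)/def2-SVP in the gas phase.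

What do the thermal terms do? Enthalpy brings a barrier of 24.5 kcal/mol in enthalpy above the reactant at its lowest located minimum at ωB97M-V/def2-TZVP//B3LYP-D3(BJ)/def2-SVP in the gas phase.

What of free energy with every vibration treated as harmonic? That treatment gives a barrier of 24.0 kcal/mol in free energy (harmonic, 1 atm) above the reactant at its lowest located minimum at ωB97M-V/def2-TZVP//B3LYP-D3(BJ)/def2-SVP in the gas phase. Does the standard state matter? The other standard state gives a barrier of 24.0 kcal/mol in free energy (harmonic, 1 M) above the reactant at its lowest located minimum at ωB97M-V/def2-TZVP//B3LYP-D3(BJ)/def2-SVP in the gas phase.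

And if the low modes are handled after Grimme? That treatment leaves the step with a barrier of 24.3 kcal/mol in free energy (low modes after Grimme, 1 atm) above the reactant at its lowest located minimum at ωB97M-V/def2-TZVP//B3LYP-D3(BJ)/def2-SVP in the gas phase. Its counterpart at the other standard state is a barrier of 24.3 kcal/mol in free energy (low modes after Grimme, 1 M) above the reactant at its lowest located minimum at ωB97M-V/def2-TZVP//B3LYP-D3(BJ)/def2-SVP in the gas phase.

Where does the step lead? The path ends with a reaction energy of -27.2 kcal/mol in electronic energy between the minima at the two ends of the path at B3LYP-D3(BJ)/def2-SVP in the gas phase. The step has a reaction energy of -24.7 kcal/mol in electronic energy between the minima at the two ends of the path at ωB97M-V/def2-TZVP//B3LYP-D3(BJ)/def2-SVP in the gas phase.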